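`N[CH2:9][CH2:7][N:5](O)[NH2:8]`

At the saddle point of this step, six atoms form a ring: H9, H8, N8, N5, C7 and C9. The reactant `N[CH2:9][CH2:7][N:5]([NH2:8])O` is an open chain. C9 carries an amino group, and N5 carries a hydroxyl group and the nitrogen N8. One molecule enters the step and three leave it: `[CH2:7]=[CH:9]N`, `[H]/[N:8]=[N:5]/O` and `[H][H]`. H8-H9 forms, joining a hydrogen taken from C9 to a hydrogen taken from N8. C9-H9, N8-H8 and C7-N5 break. C7-C9 rises to a double bond, and N5-N8 rises to a double bond. All of these changes belong to the same step.

The saddle point and the minima on both sides were optimised at B3LYP-D3(BJ)/def2-SVP, and each other level in this discussion is a single point on those geometries. Two questions are open for this one saddle point. How high is the barrier at each level? And by how much does each number differ from the one at the geometry's own level? The level is B3LYP-D3(BJ)/def2-SVP in the gas phase and the energies are given in electronic energy, unless something else is named; a barrier is counted from the minimum at the reactant end of the path. For the height of the saddle point, the calculation finds that the barrier in electronic energy above the minimum at the reactant end of the path in the gas phase, always with the saddle point and the minima on both sides as optimised at B3LYP-D3(BJ)/def2-SVP, comes to 62.1 kcal/mol at B3LYP-D3(BJ)/def2-SVP, 64.0 kcal/mol at B3LYP/def2-SVP and 73.6 kcal/mol at M06-2X/def2-TZVP.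

Now the energy of the whole step. How large is it at these levels? The optimised minima give a reaction energy of 21.4 kcal/mol in electronic energy between the minima at the two ends of the path at B3LYP-D3(BJ)/def2-SVP in the gas phase. Next comes a reaction energy of 19.4 kcal/mol in electronic energy between the minima at the two ends of the path at B3LYP/def2-SVP//B3LYP-D3(BJ)/def2-SVP in the gas phase. The remaining single point yields a reaction energy of 25.2 kcal/mol in electronic energy between the minima at the two ends of the path at M06-2X/def2-TZVP//B3LYP-D3(BJ)/def2-SVP in the gas phase.

What remains is the size of each shift in the barrier, taken in the same order. The pair of levels that share a basis set comes up for comparison here. At B3LYP-D3(BJ)/def2-SVP, in electronic energy, the D3(BJ) dispersion term lowers the barrier, counted from the minimum at the reactant end of the path, by 1.9 kcal/mol. A change of both functional and basis set is the other case. In electronic energy in the gas phase, the change from B3LYP-D3(BJ)/def2-SVP to M06-2X/def2-TZVP//B3LYP-D3(BJ)/def2-SVP raises the barrier, counted from the minimum at the reactant end of the path, by 11.5 kcal/mol.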